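I look at the drawing first: `C=CC[N:7]=[N+:6]=[N-:2].CS(=O)(=O)[C:8](C)=[CH2:5]>>C=CC[N:7]1[N:6]=[N:2][CH2:5][C@:8]1(C)S(C)(=O)=O`. C8 carries a methyl group and a methylsulfonyl group. C5 is a plain methylene end. N7 carries the allyl group, and N2 is the terminal nitrogen. Two bonds form: N7-C8 and N2-C5. The ring in the product has five atoms: N7, N6, N2, C5 and C8. C8-C5 drops to a single bond. N7-N6 drops to a single bond too. The step drawn here, read from left to right, is a 1,3-dipolar cycloaddition of an azide to an alkene.

How high should the climb be? The forecaster reasoned that the sulfonyl group would leave the alkene electron-poor and would lower the barrier. It argued that the new quaternary centre at C8 next to the allyl group would offset part of that gain. It expected a barrier somewhat above that of an ordinary azide-alkene addition. And the whole step? The forecaster reasoned that trading a carbon-carbon pi bond and a nitrogen-nitrogen pi bond for two sigma bonds should release plenty of energy. It expected the quaternary carbon and the lost conjugation between alkene and sulfonyl group to trim that release.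

Now I need an energy. What follows is electronic energy at ωB97M-V/def2-TZVP on geometries from B3LYP-D3(BJ)/def2-SVP in the gas phase, with each barrier counted from the separated molecules, wherever nothing else is named. The saddle point gives a barrier that comes to 16.2 kcal/mol in electronic energy above the separated molecules at ωB97M-V/def2-TZVP//B3LYP-D3(BJ)/def2-SVP in the gas phase. The blind forecast of 22.0 kcal/mol for the barrier in electronic energy above the separated molecules at ωB97M-V/def2-TZVP//B3LYP-D3(BJ)/def2-SVP in the gas phase turned out 5.8 kcal/mol too high.

I go through the kinds of energy, one at a time. With zero-point energy I get a barrier that comes to 17.3 kcal/mol in electronic energy with zero-point energy above the separated molecules at ωB97M-V/def2-TZVP//B3LYP-D3(BJ)/def2-SVP in the gas phase. The enthalpy of activation is the difference in enthalpy between the saddle point and the separated molecules. Enthalpy gives a barrier that comes to 16.6 kcal/mol in enthalpy above the separated molecules at ωB97M-V/def2-TZVP//B3LYP-D3(BJ)/def2-SVP in the gas phase. Free energy gives a barrier that comes to 30.9 kcal/mol in free energy (harmonic, 1 atm) above the separated molecules at ωB97M-V/def2-TZVP//B3LYP-D3(BJ)/def2-SVP in the gas phase. The treatment of the low modes gives a barrier that comes to 31.3 kcal/mol in free energy (low modes after Grimme, 1 atm) above the separated molecules at ωB97M-V/def2-TZVP//B3LYP-D3(BJ)/def2-SVP in the gas phase. I move the standard state and find a barrier that comes to 29.0 kcal/mol in free energy (harmonic, 1 M) above the separated molecules at ωB97M-V/def2-TZVP//B3LYP-D3(BJ)/def2-SVP in the gas phase. The low-mode treatment on that standard state gives a barrier that comes to 29.4 kcal/mol in free energy (low modes after Grimme, 1 M) above the separated molecules at ωB97M-V/def2-TZVP//B3LYP-D3(BJ)/def2-SVP in the gas phase.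

Now I keep the geometries and change the method. One set of structures, the saddle point and the minima on both sides as optimised at B3LYP-D3(BJ)/def2-SVP, gives a barrier in electronic energy above the separated molecules in the gas phase of 7.3 kcal/mol at B3LYP-D3(BJ)/def2-SVP, 18.5 kcal/mol at B3LYP/6-31G(d), 13.4 kcal/mol at PBE0-D3(BJ)/def2-TZVP, 15.9 kcal/mol at ωB97X-D/6-311+G(d,p) and 16.2 kcal/mol at ωB97M-V/def2-TZVP. I compare each with the geometry's own level. In electronic energy in the gas phase, the change from B3LYP-D3(BJ)/def2-SVP to B3LYP/6-31G(d)//B3LYP-D3(BJ)/def2-SVP raises the barrier, counted from the separated molecules, by 11.2 kcal/mol. Then in electronic energy in the gas phase, the change from B3LYP-D3(BJ)/def2-SVP to PBE0-D3(BJ)/def2-TZVP//B3LYP-D3(BJ)/def2-SVP raises the barrier, counted from the separated molecules, by 6.1 kcal/mol. And in electronic energy in the gas phase, the change from B3LYP-D3(BJ)/def2-SVP to ωB97X-D/6-311+G(d,p)//B3LYP-D3(BJ)/def2-SVP raises the barrier, counted from the separated molecules, by 8.6 kcal/mol.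

I finish with where the step leads. The path shows a reaction energy of -19.3 kcal/mol in electronic energy between the minima at the two ends of the path at B3LYP-D3(BJ)/def2-SVP in the gas phase. It also shows a reaction energy of -22.5 kcal/mol in electronic energy between the minima at the two ends of the path at ωB97M-V/def2-TZVP//B3LYP-D3(BJ)/def2-SVP in the gas phase. The two sides have a reaction energy of -32.8 kcal/mol in electronic energy between the separate, relaxed molecules of the two sides at ωB97M-V/def2-TZVP//B3LYP-D3(BJ)/def2-SVP in the gas phase. The blind forecast of -28.0 kcal/mol for the reaction energy in electronic energy between the separate, relaxed molecules of the two sides at ωB97M-V/def2-TZVP//B3LYP-D3(BJ)/def2-SVP in the gas phase turned out 4.8 kcal/mol too high.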